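What has to happen to the bonds in `C[S@:1](=[O:6])[S:7][CH2:9]c1cccc(C#N)c1>>C[S:1][OH:6].N#Cc1cccc([CH:9]=[S:7])c1`, and how high is the barrier of this step?

H9-O6 has to be made, and H9-C9 and S7-S1 have to be broken. As drawn, from left to right, this step is a syn elimination of a thiosulfinate over five centres, giving a thiocarbonyl compound and a sulfenic acid. Start with the reactant, `C[S@:1](=[O:6])[S:7][CH2:9]c1cccc(C#N)c1`, and read it atom by atom. S1 carries a methyl group, a double bond to O6 and a single bond to S7, and it is drawn as a stereocentre with a defined configuration. S7 is the link to C9, a methylene carbon that holds H9, a second hydrogen and a benzene ring. That ring bears a cyano group meta to C9. O6 is the atom that receives H9, and C9 is the atom that gives it up. At the saddle point the reacting atoms S1, O6, H9, C9 and S7 form a ring of five atoms. The products are two separate molecules. In the sulfenic acid `C[S:1][OH:6]`, S1-O6 drops to a single bond and O6 now bears the former H9. In the thiocarbonyl compound `N#Cc1cccc([CH:9]=[S:7])c1`, C9-S7 rises to a double bond and C9 keeps one hydrogen.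

In this class one molecule passes through the saddle point; its barriers here are measured from the reactant at its lowest located minimum, at B3LYP-D3(BJ)/def2-SVP, on that level's own geometries and harmonic frequencies, the gas ideal at 1 atm, 298.15 K. A free energy of activation holds more than the electronic barrier: the changes in zero-point energy and thermal enthalpy, and the entropy change times minus the temperature. This step's barrier goes from 15.0 kcal/mol in electronic energy to 11.2 kcal/mol in free energy: by -3.8 kcal/mol. -3.3 kcal/mol is the median correction over 32 of the class's steps, and -3.8 kcal/mol to -2.8 kcal/mol holds four in five of them; the step told here lies at the lower end of that range. With only the electronic barrier of a further step in hand: take off 3.3 kcal/mol, keep 0.5 kcal/mol as margin; at least four of five counted steps lay inside. The rule's answer for this step is 11.7 kcal/mol, the calculated barrier 11.2 kcal/mol; they part by 0.5 kcal/mol: inside the margin. A basis as small as def2-SVP describes oxidised sulfur poorly. On the same geometries the more reliable ωB97M-V/def2-TZVP gives this step an electronic barrier of 25.0 kcal/mol.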